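`COC(=O)/C=C/c1cccc(N(Cc2c[c:3]([C:7]#N)[c:4](-[c:1]3[c:2]([CH3:5])cc(N(C)C)c[cH:8]3)[cH:6]c2)C(=O)C2CCCCC2)c1`

The ring holding C1, with its dimethylamino group, is the part that moves in this molecule: `COC(=O)/C=C/c1cccc(N(Cc2c[c:3]([C:7]#N)[c:4](-[c:1]3[c:2]([CH3:5])cc(N(C)C)c[cH:8]3)[cH:6]c2)C(=O)C2CCCCC2)c1`. You asked what its passage costs, and the answer begins with a reading of the drawing. What happens here is the passage of two linked aromatic rings through one plane. Around C1-C4, C3 bears a cyano group, C6 bears a hydrogen, C2 bears a methyl group and C8 bears a hydrogen. In the flat form C2 lines up with C6, and C8 with C3. The source of both geometries and energies is OrbMol v2, a neural network potential.

Before those numbers came in, the forecaster had only the drawing and the motion, and took this passage as the favourable anti route, with the methyl group on C2 sliding past H6 while H8 slid past the cyano group. The methyl group was judged the main cost, bulky enough to bend the outer bonds in the plane and to widen the central angles. The slim, linear cyano group looked like a cheaper passage, perhaps even with a slight attraction between H8 and the nitrile. Both contacts fell at once, and the forecaster added a little beyond their simple sum, as the central bond could not stretch without end. The dimethylamino group para to C1 and the electron-poor ring bearing the cyano group were taken to reward conjugation in the flat form and trim the barrier a little, while the distant amide and cinnamate groups were set aside. The resting shape was pictured as strongly twisted but short of perpendicular, with the slim cyano group leaving some conjugation alive.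

Now for the calculation, and the motion comes first. The twist about C1-C4 is about 60° in the first minimum, 1° at the transition state and about 70° in the second minimum. The guess of 60° for the twist at the start met the computed value. The torsion angle C2-C1-C4-C3 measures 179° at the saddle point. The central bond and its neighbouring angle come next. C1-C4 reads 1.50 Å at the saddle, against 1.48 Å in the first minimum and 1.49 Å in the second minimum. In the first minimum the angle C1-C4-C3 is 122°, at the saddle point 125°, in the second minimum 121°. Then read the contacts. On the edge where C2 faces C6, the closest contact at the saddle point is H5···H6 at 1.90 Å. At the transition state, where C8 meets C3, H8···C7 is down to 2.05 Å.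

That brings us to your question. Values are gas-phase electronic energy, counted from the starting minimum, unless said otherwise. The passage costs a climb of 13.1 kcal/mol in electronic energy to the saddle point. One starting conformer underlies the barrier. For the barrier in electronic energy the forecast came to 13.5 kcal/mol, 0.4 kcal/mol too high. The companion figure to quote is a barrier of 15.1 kcal/mol in free energy at 298 K, low modes treated after Grimme. The potential was built to copy ωB97M-V/def2-TZVPD. Where the turn finishes matters too. The end lies at 0.5 kcal/mol in electronic energy against the start, which counts as level. In free energy at 298 K the end lies at -0.1 kcal/mol against the start. A second flat form, C2 beside C3, was left out.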